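A: The forecaster saw the structures, the bonds that change, the level and the medium, and it saw no number of the calculation. The reaction as drawn is `c1c(c(ccc1)C(F)(F)F)C(=O)NNC(=O)c1n[c:9](cnc1N)[Cl:6].c1c[n-:2]nc1>>N(NC(=O)c1c(C(F)(F)F)cccc1)C(=O)c1n[c:9](cnc1N)-[n:2]1nccc1.[Cl-:6]`.

B: What can be read off that drawing?

A: The change drawn is an attack of an anionic nucleophile at a halogen-bearing aromatic carbon. The substrate has a six-membered ring with two ring nitrogens. C9 in that ring bears Cl6. The pyrazolide has its formal negative charge on N2. C9-N2 forms and C9-Cl6 breaks.

B: What did the forecaster make of the ring?

A: The forecaster reasoned that a ring nitrogen next to C9 could take up negative charge. The forecaster thought the amide carbonyl would give some further help. It argued that the amino group para to C9 would weaken the activation. It thought the pyrazolide rather soft and not especially eager to attack.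

B: What weighed most for the barrier?

A: The forecaster judged the reference point to matter most. It expected strong binding of the anion to the acidic hydrazide hydrogens and to the amino hydrogens. It reasoned that much of this binding would be given up at C9, and that the barrier would be raised well above what electrophilicity alone would suggest.

B: And the two bonds?

A: The forecaster pictured the new bond as largely formed at the transition state. It expected C9-Cl6 to be stretched only moderately, since chloride should leave after the addition.

B: In what setting does the calculation stand?

A: Counting starts at the complex of the two partners, with gas-phase electronic energy. Both energies and geometries were computed with a neural network potential named OrbMol v2.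

B: How large is the barrier?

A: The calculation returns an 11.4 kcal/mol barrier. The blind forecast of 21.0 kcal/mol for the barrier came out 9.6 kcal/mol too high. Next comes a reaction energy of -53.7 kcal/mol, between the path's two minima, with the products together as one complex. The barrier counts from one arrangement and conformer of the partners, and a lower one is not ruled out.

B: What of the new bond?

A: The optimised structures have C9-N2 of length 1.41 Å at the product end of the path and C9-N2 at 1.99 Å at the transition state. The forecast of 1.85 Å for C9-N2 turned out 0.14 Å too short.

B: How do the two bonds look by bond order?

A: GFN2-xTB yielded the Wiberg bond orders and the charges. The saddle point carries a C9-N2 bond order of 0.37 at the transition state and a C9-Cl6 bond order of 0.91.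

B: And the lengths for the bond to chlorine?

A: The computed geometries show a C9-Cl6 distance of 1.74 Å at the reactant end and C9-Cl6 at 1.78 Å at the saddle. The forecast of 2.12 Å for C9-Cl6 turned out 0.34 Å too long. The potential was built to copy ωB97M-V/def2-TZVPD. The energy of the saddle point was lowered by three tenths of a kcal/mol, a correction fitted to DFT on like steps.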